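Let us start with what the drawing gives us. The reactant, `Clc1cccc([C:9]2=[CH:6][CH:4]=[CH:2][C@H:7]2[SiH3:5])c1`, is a five-membered carbon ring, and C7 is its one saturated carbon. C7 carries the silyl group and a hydrogen. Its two ring neighbours are C2 and C9. C2 carries only a hydrogen, while C9 carries the chlorophenyl group. The ring double bonds are drawn at C9-C6 and C4-C2.

The silyl group can move to either neighbour of C7, and that is our fork. Both paths break the same bond, Si5-C7, and they part at the bond that forms. We write path 1 as `Clc1cccc([C:9]2=[CH:6][CH:4]=[CH:2][C@H:7]2[SiH3:5])c1>>Clc1cccc([C:9]2=[CH:7][C@H:2]([SiH3:5])[CH:4]=[CH:6]2)c1`. Here Si5-C2 forms, C7-C9 and C4-C6 rise to double bonds, and C2-C4 and C6-C9 drop to single bonds. In its product, C2 is the new saturated carbon, and the chlorophenyl group stays on the doubly bonded C9. We write path 2 as `Clc1cccc([C:9]2=[CH:6][CH:4]=[CH:2][C@H:7]2[SiH3:5])c1>>Clc1cccc([C@@:9]2([SiH3:5])[CH:7]=[CH:2][CH:4]=[CH:6]2)c1`. Here Si5-C9 forms, C7-C2 and C6-C4 rise to double bonds, and C9-C6 and C4-C2 drop to single bonds. In its product, C9 is the new saturated carbon, and it carries both the silyl group and the chlorophenyl group.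

What should the structures lead us to expect? The forecaster reasoned that both transition states would be of the same electronic type and that the aryl group at the receiving carbon would make the difference. It reasoned that the silyl hydrogens would meet the ortho hydrogens of the aryl ring on path 2. The forecaster expected that the aryl group in the path 2 product would lose its conjugation with the diene. The forecaster thought that the transition state on that path would feel part of this penalty. The forecaster expected that path 1 would bridge two carbons bearing only hydrogen and that its product would keep the aryl group conjugated. The forecaster judged that path 1 would have the lower barrier, and it guessed a figure for the gap as well.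

We now need energies, and energies are given in electronic energy at ωB97M-V/def2-TZVP//B3LYP-D3(BJ)/def2-SVP in the gas phase, unless something else is named, and a barrier is counted from the reactant at its lowest located minimum. On the ordering of the two barriers, the blind forecast that path 1 would have the lower barrier holds: the barrier in electronic energy above the reactant at its lowest located minimum at ωB97M-V/def2-TZVP//B3LYP-D3(BJ)/def2-SVP in the gas phase on path 2, 14.6 kcal/mol, is higher than that on path 1, 12.5 kcal/mol. The blind forecast of 3.0 kcal/mol for the gap by which path 1 would lie below the other, both barriers taken in electronic energy above the reactant at its lowest located minimum at ωB97M-V/def2-TZVP//B3LYP-D3(BJ)/def2-SVP in the gas phase, came out 0.9 kcal/mol too large, which counts as a hit.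

Path 1 is favoured over path 2, of the paths computed, and the barrier in electronic energy above the reactant at its lowest located minimum at ωB97M-V/def2-TZVP//B3LYP-D3(BJ)/def2-SVP in the gas phase of path 2 lies 2.1 kcal/mol above that of path 1.

Now we compare each product with the reactant: the reaction energy in electronic energy between the separate, relaxed molecules of the two sides at ωB97M-V/def2-TZVP//B3LYP-D3(BJ)/def2-SVP in the gas phase on path 2, 5.4 kcal/mol, is higher than that on path 1, 0.7 kcal/mol.

Next we put the two saddle points on the board. The transition state is central in both paths. For the electronic bookkeeping, the charges are IAO charges and the bond orders are of Wiberg's kind, in the IAO basis, at B3LYP-D3(BJ)/def2-SVP. Setting the two structures side by side, the two paths are about the same in the mean share of their change in bond order that the two forming and breaking bonds have made, the charge on Si5, the charge on C7 and the synchronicity, all at the transition state.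

What differs is the carbon that receives the silyl group. On that carbon we find -0.24 e on C2 at the transition state of path 1, beside -0.10 e on C9 at the transition state of path 2.

Going back to the geometry's own level, the barrier in electronic energy above the reactant at its lowest located minimum at B3LYP-D3(BJ)/def2-SVP in the gas phase on path 1, 14.7 kcal/mol, is lower than that on path 2, 17.2 kcal/mol.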